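The question is this: as the anion `[CH2:4]=[CH:9][CH2:1][O:6][CH-:3][c:7]1ccc(C)cc1` rearranges to `C=CC[C@H]([O-])c1ccc(C)cc1`, how far does the barrier of this one step differ from level to level of theory?

The bond to be made is C4-C3 and the bond to be broken is C1-O6. The labelled reaction is `Cc1cc[c:7]([CH-:3][O:6][CH2:1][CH:9]=[CH2:4])cc1>>Cc1cc[c:7]([C@H:3]([CH2:4][CH:9]=[CH2:1])[O-:6])cc1`. In the reactant, C3 carries the formal negative charge and stands between O6 and C7, a carbon of the methyl-substituted benzene ring. O6 is joined to C1, C1 is bonded to C9, and C9 is double-bonded to the methylene end C4. So the chain is attached to oxygen at one end, and its other end, C4, is the atom that must bond to C3. In the product, C3 holds C4, C7, O6 and a hydrogen, and the negative charge stands on O6. The double bond of the chain has moved as well: C9-C1 rises to a double bond and C4-C9 drops to a single bond. C1, once bonded to oxygen, ends as the methylene end of the new double bond.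

All of this is one reaction step, with one saddle point between the two minima. That saddle point and the minima on both sides of it were optimised at B3LYP-D3(BJ)/def2-SVP, and every other level here is a single point on those geometries. Two questions are open. How high is the barrier at each level? What is the reaction energy at each?

The level is B3LYP-D3(BJ)/def2-SVP in the gas phase and the energies are given in electronic energy, unless something else is named; a barrier is counted from the reactant at its lowest located minimum. The shifts come before the barriers themselves, one basis set after another and one functional after another.

The first shift is a change of basis set alone: in electronic energy in the gas phase, the change from B3LYP-D3(BJ)/def2-SVP to B3LYP-D3(BJ)/6-31G(d)//B3LYP-D3(BJ)/def2-SVP moves the barrier, counted from the reactant at its lowest located minimum, by 0.4 kcal/mol, which counts as about the same. On that same basis set, a change to another functional gives the second shift: in electronic energy in the gas phase, the change from B3LYP-D3(BJ)/def2-SVP to M06-2X/6-31G(d)//B3LYP-D3(BJ)/def2-SVP raises the barrier, counted from the reactant at its lowest located minimum, by 5.3 kcal/mol. The third shift brings a different functional and a different basis set at once: in electronic energy in the gas phase, the change from B3LYP-D3(BJ)/def2-SVP to ωB97X-D/6-311+G(d,p)//B3LYP-D3(BJ)/def2-SVP raises the barrier, counted from the reactant at its lowest located minimum, by 4.0 kcal/mol.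

Now the barriers themselves, in the same order. For the climb from `C=CCO[CH-]c1ccc(C)cc1` to the saddle point, the barrier in electronic energy above the reactant at its lowest located minimum in the gas phase, always with the saddle point and the minima on both sides as optimised at B3LYP-D3(BJ)/def2-SVP, comes to 5.1 kcal/mol at B3LYP-D3(BJ)/def2-SVP, 4.7 kcal/mol at B3LYP-D3(BJ)/6-31G(d), 10.3 kcal/mol at M06-2X/6-31G(d) and 9.1 kcal/mol at ωB97X-D/6-311+G(d,p).

Now the reaction energies, from `C=CCO[CH-]c1ccc(C)cc1` to `C=CC[C@H]([O-])c1ccc(C)cc1`. For the level of the geometries, the calculation arrives at a reaction energy in electronic energy between the separate, relaxed molecules of the two sides at B3LYP-D3(BJ)/def2-SVP in the gas phase that comes to -21.8 kcal/mol. The change of basis set brings a reaction energy in electronic energy between the separate, relaxed molecules of the two sides at B3LYP-D3(BJ)/6-31G(d)//B3LYP-D3(BJ)/def2-SVP in the gas phase that comes to -24.3 kcal/mol. Next in the order stands a reaction energy in electronic energy between the separate, relaxed molecules of the two sides at M06-2X/6-31G(d)//B3LYP-D3(BJ)/def2-SVP in the gas phase that comes to -23.3 kcal/mol. The final level brings a reaction energy in electronic energy between the separate, relaxed molecules of the two sides at ωB97X-D/6-311+G(d,p)//B3LYP-D3(BJ)/def2-SVP in the gas phase that comes to -29.4 kcal/mol.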